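Here is the drawing with the reacting atoms labelled, and we take our time over it: `CN(C)C(=O)[C@@H]1C[C@@H:8]2[CH:2]=[CH:4][C@H:1]1[C:6](=O)[O:3]2>>O=[C:6]=[O:3].CN(C)C(=O)[C@@H]1C[CH:8]=[CH:2][CH:4]=[CH:1]1`. The forecaster thought that the lactone bridge would leave as carbon dioxide while the six-membered carbocycle would unfold into a cyclohexadiene. As drawn, from left to right, this step is a retro-Diels-Alder loss of carbon dioxide from the bicyclic adduct of a 2-pyrone and an alkene.

Let us read the left side slowly, atom by atom, as anyone at this board can. A six-membered carbocycle runs through C1, C4, C2, C8, a methylene carbon and the carbon that bears the dimethylamide group. The lactone bridge spans that ring: C1 carries the carbonyl carbon C6, C6 carries O3, and O3 closes onto C8. C1 and C8 are therefore the two bridgeheads. Three bridges of two atoms each join them: C2 with C4, C6 with O3, and the methylene carbon with its amide-bearing neighbour. The dimethylamide group stands on the ring carbon next to C1. On the right side we have carbon dioxide and a cyclohexadiene that keeps the dimethylamide group. To get from one side to the other, C1-C6 breaks and C8-O3 breaks. O3-C6 rises to a double bond, C1-C4 and C2-C8 rise to double bonds, and C4-C2 drops to a single bond.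

The forecaster reasoned that the two bonds would stretch unevenly, since one joins carbon to carbon and the other carbon to oxygen. It thought C1-C6 the weaker and less polar bond, and it expected that bond to be stretched further at the saddle point. The forecaster argued that C8-O3 would be polar, and mistakenly took it to be partly stabilized by lone-pair donation from oxygen into the carbonyl, which strengthens O3-C6 instead. On that reasoning, C8-O3 should lag and stay the shorter of the two breaking bonds. The forecaster expected a driving force from the very stable small molecule and from the conjugation gained in the diene. The forecaster judged the step exothermic, and it concluded that the transition state should sit at the middle of the path. From all this the forecaster inferred one figure for the barrier and one length for each breaking bond.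

Now we turn to the calculation, and energies need a convention on the board: the level is ωB97X-D/def2-TZVP//B3LYP-D3(BJ)/def2-SVP in the gas phase and the energies are given in enthalpy, unless something else is named; a barrier is counted from the minimum at the reactant end of the path. How high is the climb? With the saddle point and the minima on both sides kept as optimised at B3LYP-D3(BJ)/def2-SVP, the barrier in enthalpy above the minimum at the reactant end of the path in the gas phase comes to 27.9 kcal/mol at B3LYP-D3(BJ)/def2-SVP, 27.6 kcal/mol at B3LYP/6-31G(d), 25.3 kcal/mol at B3LYP-D3(BJ)/def2-TZVP, 35.1 kcal/mol at ωB97X-D/def2-SVP and 32.8 kcal/mol at ωB97X-D/def2-TZVP. The blind forecast of 31.0 kcal/mol for the barrier in enthalpy above the minimum at the reactant end of the path at ωB97X-D/def2-TZVP//B3LYP-D3(BJ)/def2-SVP in the gas phase lies 1.8 kcal/mol under the calculated value and counts as a hit. For the step as a whole we write down a reaction energy of -7.5 kcal/mol in enthalpy between the minima at the two ends of the path at ωB97X-D/def2-TZVP//B3LYP-D3(BJ)/def2-SVP in the gas phase.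

Now the saddle point itself, which the calculation characterises by a single imaginary frequency of 466i cm-1. We take the carbon-carbon bond next. The optimised structures have C1-C6 at 1.53 Å at the reactant end of the path and then C1-C6 at 1.76 Å at the transition state. The forecast of 2.30 Å for C1-C6 is 0.54 Å longer than the calculated value. The carbon-oxygen bond is the next line on the board. Here we write C8-O3 at 1.46 Å at the reactant end of the path and then C8-O3 at 2.23 Å at the transition state. For that distance, the forecast of 2.05 Å for C8-O3 is 0.18 Å shorter than the calculated value.

Which bond carries the motion over the saddle point? C1-C6 makes up 58% of the stretching of the two breaking bonds in the imaginary mode, and C8-O3 makes up 42% of the stretching of the two breaking bonds in the imaginary mode.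

We need one more convention before we go on: by bond order is meant the Wiberg bond order in the IAO basis, by charge the IAO charge, at B3LYP-D3(BJ)/def2-SVP. The saddle point carries a bond order of 0.61 for C1-C6 at the transition state and a bond order of 0.25 for C8-O3. Around the ring we find a bond order of 1.25 for C1-C4, a bond order of 1.42 for C2-C8 and a bond order of 1.46 for C4-C2. The bridge has a bond order of 1.52 for O3-C6. The oxygen O3 carries a charge of -0.34 e on O3 at the reactant end of the path and then a charge of -0.45 e on O3 at the transition state.

Let us now put each breaking bond on the scale of its own whole change. C1-C6 has covered 35% of the way to its product bond order, and C8-O3 has covered 73% of the way to its product bond order. C8-O3 is further along than C1-C6 at the transition state. The forecast that C8-O3 would lag and stay the shorter bond does not hold. Along the path C8-O3 changes before C1-C6, and the path runs in one stage. On average the two breaking bonds stand at 54% of their change in bond order at the transition state, and the calculation adds a synchronicity of 0.65 at the transition state. The blind forecast that the transition state would be central holds: the transition state is central.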